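The groups on the reacting atoms can be read straight off the drawing: `O=[C:6]=[CH2:2].FC[C:7]#[CH:5]>>O=[C:6]1[CH2:2][CH:5]=[C:7]1CF`. In the ketene, C6 carries the oxygen by a double bond and is doubly bound to C2 as well, and C2 is a methylene end with two hydrogens. In the alkyne, C7 carries the fluoromethyl group and is triply bound to C5, and C5 carries one hydrogen.

As drawn, from left to right, this step is a [2+2] cycloaddition of a ketene with an alkyne to a cyclobutenone.

Two bonds form: C2-C5 and C6-C7. Each of them joins an atom of the ketene to an atom of the alkyne. The drawn product holds a ring of four carbon atoms. C2-C6 drops to a single bond, and C7-C5 is drawn triple on the left and double on the right. In the ring, the methylene carbon C2 stands between C6 and C5, and the fluoromethyl group stands on C7, next to the carbonyl carbon C6. The oxygen and the fluorine keep their bonds as drawn on both sides.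

Open from these structures are the height of the barrier, the place of the transition state and the timing of the two new bonds. What follows is electronic energy at B3LYP-D3(BJ)/def2-SVP in the gas phase wherever nothing else is named, with each barrier counted from the complex of the two partners. The charges are IAO charges and the bond orders are of Wiberg's kind, in the IAO basis.

In the calculation, the atoms to watch are C2 with C5 and C6 with C7, and at 1% of the stretch of the path in which the bonds change the electronic energy at B3LYP-D3(BJ)/def2-SVP in the gas phase is 14.1 kcal/mol above the complex of the two partners, with C2-C5 at 2.77 Å (bond order 0.02), C6-C7 at 2.33 Å (0.09).

How high does the barrier stand? The calculation finds a barrier in electronic energy above the complex of the two partners at B3LYP-D3(BJ)/def2-SVP in the gas phase that comes to 30.0 kcal/mol. Right beside it stands a barrier in electronic energy above the complex of the two partners at ωB97M-V/def2-TZVP//B3LYP-D3(BJ)/def2-SVP in the gas phase that comes to 34.8 kcal/mol.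

Where does the transition state lie? The transition state comes at 40% of the stretch of the path in which the bonds change, and judged by how far the bond changes have come, the transition state is central.

Do C2-C5 and C6-C7 change together or one after the other? Along the path C6-C7 changes before C2-C5. The path runs in one stage.

Which of the two new bonds has come further at the transition state? C6-C7 is further along than C2-C5 at the transition state.

Where along the stretch is each of the two bonds half changed? C6-C7 is half changed at 34% of the stretch of the path in which the bonds change, and C2-C5 is half changed at 52% of that stretch.

Turning once more to the atoms C2, C5, C6 and C7, at 98% of the stretch of the path in which the bonds change the electronic energy at B3LYP-D3(BJ)/def2-SVP in the gas phase is 12.7 kcal/mol below the complex of the two partners, with C2-C5 at 1.69 Å (bond order 0.93), C6-C7 at 1.49 Å (0.97). The point at 98% of that stretch is not the path's end: its energy stands 23.7 kcal/mol above the minimum at the product end of the path. The calculation gives the step a -36.4 kcal/mol reaction energy in electronic energy between the minima at the two ends of the path at B3LYP-D3(BJ)/def2-SVP in the gas phase.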